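Student: When I quote the barrier of this step, which number am I actually giving?

Tutor: Start with the bonds that change in `COC(=O)[C:3]1(C(=O)OC)[CH2:1][N:4]1c1ccccc1>>COC(=O)[C-:3](C(=O)OC)[N+:4](c1ccccc1)=[CH2:1]`. C3-C1 breaks, and N4-C1 rises to a double bond. The molecule on the left holds a three-membered ring. In it, C3 carries the two ester groups, N4 carries the phenyl group, and C1 is the methylene end. On the right that ring is gone, N4 bears a formal positive charge, and C3 bears a formal negative charge. As drawn, from left to right, this step is a ring opening of an aziridine to an azomethine ylide.

Now to your question. One saddle point can carry several numbers, all of them correct, and each belongs to the way it was obtained. Three things are open for this molecule. How high does the saddle point lie above the reactant? How much does that height depend on the method used for the energy, with the geometries held fixed? And where does the step end, measured from its start?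

Any number needs a convention to stand on: the level is ωB97M-V/def2-TZVP//B3LYP-D3(BJ)/def2-SVP in the gas phase and the energies are given in electronic energy, unless something else is named; a barrier is counted from the reactant at its lowest located minimum. On that footing, the calculation arrives at a barrier in electronic energy above the reactant at its lowest located minimum at ωB97M-V/def2-TZVP//B3LYP-D3(BJ)/def2-SVP in the gas phase that comes to 34.3 kcal/mol.

Next, hold the geometries fixed and change only the method for the energy. On the geometries optimised at B3LYP-D3(BJ)/def2-SVP, the saddle point's and those of the minima on both sides, the barrier in electronic energy above the reactant at its lowest located minimum in the gas phase comes to 28.1 kcal/mol at B3LYP-D3(BJ)/def2-SVP, 34.4 kcal/mol at M06-2X/def2-TZVP, 31.5 kcal/mol at PBE0-D3(BJ)/def2-SVP, 31.4 kcal/mol at PBE0-D3(BJ)/def2-TZVP and 34.3 kcal/mol at ωB97M-V/def2-TZVP.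

Take the other levels in turn, each beside the level that optimised the geometries. Set against B3LYP-D3(BJ)/def2-SVP, M06-2X/def2-TZVP//B3LYP-D3(BJ)/def2-SVP raises the barrier, counted from the reactant at its lowest located minimum, by 6.3 kcal/mol, both in electronic energy in the gas phase. The next comparison runs the same way: set against B3LYP-D3(BJ)/def2-SVP, PBE0-D3(BJ)/def2-SVP//B3LYP-D3(BJ)/def2-SVP raises the barrier, counted from the reactant at its lowest located minimum, by 3.4 kcal/mol, both in electronic energy in the gas phase. The last one reads across to the remaining level: set against B3LYP-D3(BJ)/def2-SVP, PBE0-D3(BJ)/def2-TZVP//B3LYP-D3(BJ)/def2-SVP raises the barrier, counted from the reactant at its lowest located minimum, by 3.3 kcal/mol, both in electronic energy in the gas phase.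

That leaves the far side of the saddle point, where the open structure on the right awaits. The step comes with a reaction energy of 6.3 kcal/mol in electronic energy between the minima at the two ends of the path at B3LYP-D3(BJ)/def2-SVP in the gas phase. It ends with a reaction energy of 13.1 kcal/mol in electronic energy between the minima at the two ends of the path at ωB97M-V/def2-TZVP//B3LYP-D3(BJ)/def2-SVP in the gas phase.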